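`C[C:8]1=[N:4][C:2](C)(C)[C:6](C)=[N:9]1`

Let us start with what sits on the ring before we think about anything else. C2 carries two methyl groups, and it has no other substituent. C6 carries one methyl group, and so does C8. These three carbons share a five-membered ring with N4 and N9. N4 stands between C8 and C2, N9 stands between C8 and C6, and C2 and C6 are bonded to each other to close the ring.

Here is the reaction we want to think through: `C[C:8]1=[N:4][C:2](C)(C)[C:6](C)=[N:9]1>>C[C:8]([N:4]=[C:2](C)C)=[N+:9]=[C-:6]C`.

Let us read the two sides against each other, atom by atom. One bond breaks and no new bond forms: C2-C6 breaks, and the ring is gone, leaving an open chain that runs C6, N9, C8, N4, C2. The other changes are in the bond orders along that chain. C2-N4 rises to a double bond. C8-N4 drops to a single bond. C8-N9 rises to a double bond. C6 and N9 are drawn double-bonded on both sides. On the right, N9 has a formal positive charge and C6 a formal negative charge, and N9 has a double bond to each of its two neighbours.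

What might we say from these drawings alone? The forecaster reasoned that a carbon-carbon single bond and two localized imines would give way to a charge-separated dipole. That trade should be strongly uphill, and the substituents should be unable to pay for it. The forecaster judged that the barrier should be the cost of breaking the bond minus some recovery from conjugation. It expected a transition state resembling the product because the charge separation and the near-linear geometry at N9 would have to develop before the product well. The forecaster concluded that the path would be one concerted stretch with no intermediate.

Now we walk along the path with the board in front of us. Before we write any energy down, we agree that unless something else is named, an energy here is an electronic energy at B3LYP-D3(BJ)/def2-SVP in the gas phase, and a barrier is counted from the minimum at the reactant end of the path. For the bonds we also need a common measure, and by bond order is meant the Wiberg bond order in the IAO basis, by charge the IAO charge.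

The bond to keep our eyes on is the one that breaks. We mark a stop on the climb and look at how far C2 and C6 stand apart there. 3% into the stretch of the path in which the bonds change, the electronic energy at B3LYP-D3(BJ)/def2-SVP in the gas phase stands at 21.5 kcal/mol above the minimum at the reactant end of the path; C2-C6 is 1.68 Å long (bond order 0.90).

How far along the stretch does the breaking bond reach its midway mark? C2-C6 is half changed at 48% of the stretch of the path in which the bonds change.

Where is the saddle point on this path, and how do C2 and C6 stand there? The transition state comes at 77% of that stretch. 77% into the stretch of the path in which the bonds change, the electronic energy at B3LYP-D3(BJ)/def2-SVP in the gas phase stands at 59.2 kcal/mol above the minimum at the reactant end of the path; C2-C6 is 2.70 Å long (bond order 0.22).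

At 77% of that stretch the path is not yet at its end: the energy there lies 9.8 kcal/mol above the minimum at the product end of the path. The calculation finds a 49.4 kcal/mol reaction energy in electronic energy between the minima at the two ends of the path at B3LYP-D3(BJ)/def2-SVP in the gas phase.

How high is the saddle point, then, seen from the ring? For the climb we have a barrier in electronic energy above the minimum at the reactant end of the path at B3LYP-D3(BJ)/def2-SVP in the gas phase that comes to 59.2 kcal/mol. Beside it stands a barrier in electronic energy above the minimum at the reactant end of the path at ωB97M-V/def2-TZVP//B3LYP-D3(BJ)/def2-SVP in the gas phase that comes to 68.8 kcal/mol.

Three entries remain for the board. On the height of the climb, the blind forecast of 42.0 kcal/mol for the barrier in electronic energy above the minimum at the reactant end of the path at B3LYP-D3(BJ)/def2-SVP in the gas phase was 17.2 kcal/mol too low. The blind forecast that the transition state would be late holds: judged by how far the bond changes have come, the transition state is late. As for the shape of the path, the forecast that the path would run in one stage holds: along the path the bonds change in one stage. B3LYP-D3(BJ)/def2-SVP puts this step's reaction energy too low: on the same geometries ωB97M-V/def2-TZVP gives +60.3 kcal/mol.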